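Two bonds have to be made and two broken in `CCC[CH2:5][OH:7].FC(F)(F)[C:3](c1ccoc1)=[O:6]>>CCC[CH:5]=[O:7].FC(F)(F)[C@@H:3](c1ccoc1)[OH:6]`: H5-C3 and H7-O6 form, while H5-C5 and O7-H7 break. As drawn, from left to right, this step is an uncatalysed transfer of two hydrogens from an alcohol to a carbonyl group. H5 is bonded to C5 of the alcohol and has to reach C3, the carbonyl carbon of the ketone, which also bears the trifluoromethyl group and a furan ring. H7 is bonded to O7 and has to reach O6. In the same step C5-O7 rises to a double bond and C3-O6 drops to a single bond. The alcohol becomes an aldehyde, and the ketone becomes a secondary alcohol.

The saddle point of this step and the minima on both sides were optimised at B3LYP-D3(BJ)/def2-SVP in the gas phase; every other level in this discussion is a single point on those geometries. What remains open is numerical. How high does the saddle point stand above the separated molecules, and how far does that figure differ from level to level? Where do the two sides of the reaction lie relative to each other? For all that now comes, unless the sentence names something else, read every energy as electronic energy at B3LYP-D3(BJ)/def2-SVP in the gas phase and every barrier as measured from the separated molecules.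

Begin with the four shifts, each taken from the geometry's own level. Another basis set comes in at the first single point: from B3LYP-D3(BJ)/def2-SVP to B3LYP-D3(BJ)/6-31G(d)//B3LYP-D3(BJ)/def2-SVP the barrier, counted from the separated molecules, rises by 3.2 kcal/mol; both barriers are in electronic energy in the gas phase. The second single point keeps that basis set: from B3LYP-D3(BJ)/def2-SVP to B3LYP/6-31G(d)//B3LYP-D3(BJ)/def2-SVP the barrier, counted from the separated molecules, rises by 11.1 kcal/mol; both barriers are in electronic energy in the gas phase. The third, on the same basis set again, has another functional: from B3LYP-D3(BJ)/def2-SVP to M06-2X/6-31G(d)//B3LYP-D3(BJ)/def2-SVP the barrier, counted from the separated molecules, rises by 5.9 kcal/mol; both barriers are in electronic energy in the gas phase. The fourth has another functional and another basis set in one: from B3LYP-D3(BJ)/def2-SVP to ωB97X-D/def2-TZVP//B3LYP-D3(BJ)/def2-SVP the barrier, counted from the separated molecules, rises by 7.6 kcal/mol; both barriers are in electronic energy in the gas phase.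

The barriers themselves can now be set down in the same order. The calculation assigns the geometry's own level a 17.0 kcal/mol barrier above the separated molecules, in electronic energy at B3LYP-D3(BJ)/def2-SVP in the gas phase. The first single point carries a 20.2 kcal/mol barrier above the separated molecules, in electronic energy at B3LYP-D3(BJ)/6-31G(d)//B3LYP-D3(BJ)/def2-SVP in the gas phase. The second has a 28.1 kcal/mol barrier above the separated molecules, in electronic energy at B3LYP/6-31G(d)//B3LYP-D3(BJ)/def2-SVP in the gas phase. The third yields a 22.9 kcal/mol barrier above the separated molecules, in electronic energy at M06-2X/6-31G(d)//B3LYP-D3(BJ)/def2-SVP in the gas phase. The fourth closes the series with a 24.6 kcal/mol barrier above the separated molecules, in electronic energy at ωB97X-D/def2-TZVP//B3LYP-D3(BJ)/def2-SVP in the gas phase.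

Now the two sides of the reaction, with the levels taken in that order once more. The geometry's own level has a reaction energy that comes to -1.3 kcal/mol between the separate, relaxed molecules of the two sides, in electronic energy at B3LYP-D3(BJ)/def2-SVP in the gas phase. The first single point carries a reaction energy that comes to 0.0 kcal/mol between the separate, relaxed molecules of the two sides, in electronic energy at B3LYP-D3(BJ)/6-31G(d)//B3LYP-D3(BJ)/def2-SVP in the gas phase. The second has a reaction energy that comes to 0.2 kcal/mol between the separate, relaxed molecules of the two sides, in electronic energy at B3LYP/6-31G(d)//B3LYP-D3(BJ)/def2-SVP in the gas phase. The third yields a reaction energy that comes to -2.1 kcal/mol between the separate, relaxed molecules of the two sides, in electronic energy at M06-2X/6-31G(d)//B3LYP-D3(BJ)/def2-SVP in the gas phase. The fourth closes the series with a reaction energy that comes to -1.7 kcal/mol between the separate, relaxed molecules of the two sides, in electronic energy at ωB97X-D/def2-TZVP//B3LYP-D3(BJ)/def2-SVP in the gas phase.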